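Student: How high is the barrier for moving the methyl group from nitrogen to carbon in this ylide, and how near did a guess from the structures alone come?

Let us begin with what the forecaster could see, and what not. It had the two drawn structures, the list of bonds that change, the level of theory and the medium. It had no energy, no distance and no bond order from the calculation.

The reactant is `C=[C-:4]/[N+:9](=[N:5]/C)[CH3:8]`. C4 bears a formal negative charge and is bonded to N9, which bears a formal positive charge and holds the methyl carbon C8. The product is `C=[C:4](/[N:9]=[N:5]/C)[CH3:8]`, where both formal charges are gone. C8-N9 breaks and C8-C4 forms. C8, C4 and N9 make a ring of three atoms at the transition state.

Now the reasoning. The forecaster pictured the methyl carbon bridging its two partners and partly bonded to each. It reasoned that a methyl group has no lone pair and no pi system to help the shift. The bridging carbon would have to span both partners with one orbital, so the forecaster expected the passage to be electronically awkward. The forecaster also thought that a neighbouring vinyl group and the cationic nitrogen steady the carbanion, and that this should add to the climb, but it was mistaken about the vinyl group: C4 is itself a carbon of the only C=C bond. On the geometry, it expected both partial bonds to be stretched beyond their normal values. The forecaster judged the two stretches to be alike in size, so it guessed a balanced saddle point.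

What does the calculation give for the geometry? The breaking bond starts from a C8-N9 distance of 1.48 Å at the reactant end of the path, and the new bond ends at a C8-C4 distance of 1.50 Å at the product end of the path. Between these ends, the saddle point shows 2.19 Å for C8-C4 and 2.01 Å for C8-N9 at the transition state.

How much bonding is left in those contacts? A word on the terms: the bond orders are of Wiberg's kind, in the IAO basis and the charges are IAO charges, at B3LYP-D3(BJ)/def2-SVP. The calculation finds C8-N9 with a bond order of 0.40 at the transition state and C8-C4 with a bond order of 0.32. Counted as progress, C8-N9 has covered 59% of the way to its product bond order, while C8-C4 has covered 31% of the way to its product bond order. As for the sequence, along the path C8-C4 lags behind C8-N9. For the pair, on average the two forming and breaking bonds stand at 45% of their change in bond order at the transition state, and the path has a single stage. The calculation also gives a synchronicity of 0.68 at the transition state.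

The charges can be asked next. The migrating carbon carries -0.30 e on C8 at the reactant end of the path and -0.36 e on C8 at the transition state. The carbon that receives it carries -0.10 e on C4 at the reactant end of the path and 0.11 e on C4 at the transition state.

Now we need the energies, and a convention for them: barriers are counted from the minimum at the reactant end of the path; unless something else is named they are given in electronic energy, in the gas phase, at ωB97M-V/def2-TZVP//B3LYP-D3(BJ)/def2-SVP. The calculation gives a 39.7 kcal/mol barrier in electronic energy above the minimum at the reactant end of the path at ωB97M-V/def2-TZVP//B3LYP-D3(BJ)/def2-SVP in the gas phase. For the whole step it gives a reaction energy of -59.1 kcal/mol in electronic energy between the minima at the two ends of the path at ωB97M-V/def2-TZVP//B3LYP-D3(BJ)/def2-SVP in the gas phase.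

That leaves the verdicts, guess by guess. On the new bond: the blind forecast of 2.05 Å for C8-C4 at the transition state came out 0.14 Å too short, which counts as a hit. On the breaking bond: the forecast of 1.95 Å for C8-N9 came out 0.06 Å too short, which counts as a hit. On the place of the saddle point along the path: the blind forecast that the transition state would be central holds: this is a central transition state. On the height of the climb: the blind forecast of 28.0 kcal/mol for the barrier in electronic energy above the minimum at the reactant end of the path at ωB97M-V/def2-TZVP//B3LYP-D3(BJ)/def2-SVP in the gas phase came out 11.7 kcal/mol too low.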